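Let us start with what the drawing tells us. The diene `[CH2:7]=[CH:5]/[CH:2]=[CH:4]/F` carries a fluorine on its terminus C4, and its other terminus C7 is a plain methylene end. The dienophile `N#C/[CH:9]=[CH:6]/Cl` has a cyano group on C9 and a chlorine on C6. C7-C9 forms and C4-C6 forms, so a six-membered ring closes. Within the diene, C5-C2 rises to a double bond, while C7-C5 and C2-C4 drop to single bonds, as does C9-C6 in the dienophile. The product `N#C[C@@H]1CC=C[C@@H](F)[C@H]1Cl` bears fluorine, chlorine and the cyano group on three neighbouring ring carbons. The reacting atoms form a ring of six at the saddle point, and the approach is exo.

How high is the climb? The forecaster reasoned that the cyano group makes the dienophile a good acceptor. It reasoned that fluorine is only a weak donor on the diene, so that the electronic match should be reasonable and no better. The forecaster thought that the two halogens on adjacent carbons would add to the cost. For the reaction energy it reasoned that turning two pi bonds into two sigma bonds should release much energy, and that the halogens and the cyano group's lost conjugation would trim this.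

Before any number goes on the board we fix our convention: barriers are counted from the separated molecules; unless something else is named they are given in electronic energy, in the gas phase, at ωB97M-V/def2-TZVP//B3LYP-D3(BJ)/def2-SVP. For this saddle point the calculation gives a barrier of 20.1 kcal/mol in electronic energy above the separated molecules at ωB97M-V/def2-TZVP//B3LYP-D3(BJ)/def2-SVP in the gas phase. On that height, the blind forecast of 22.0 kcal/mol for the barrier in electronic energy above the separated molecules at ωB97M-V/def2-TZVP//B3LYP-D3(BJ)/def2-SVP in the gas phase was 1.9 kcal/mol too high, which counts as a hit. The blind forecast of -38.0 kcal/mol for the reaction energy in electronic energy between the separate, relaxed molecules of the two sides at ωB97M-V/def2-TZVP//B3LYP-D3(BJ)/def2-SVP in the gas phase was 9.3 kcal/mol too high.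

Now we change the kind of energy. Zero-point energy is the vibrational energy that a molecule keeps even in its ground vibrational state. With it included we write a barrier of 21.9 kcal/mol in electronic energy with zero-point energy above the separated molecules at ωB97M-V/def2-TZVP//B3LYP-D3(BJ)/def2-SVP in the gas phase. Next to it goes a barrier of 20.9 kcal/mol in enthalpy above the separated molecules at ωB97M-V/def2-TZVP//B3LYP-D3(BJ)/def2-SVP in the gas phase. The free energy column starts with a barrier of 34.9 kcal/mol in free energy (harmonic, 1 atm) above the separated molecules at ωB97M-V/def2-TZVP//B3LYP-D3(BJ)/def2-SVP in the gas phase. Treating the low modes differently we have a barrier of 35.4 kcal/mol in free energy (low modes after Grimme, 1 atm) above the separated molecules at ωB97M-V/def2-TZVP//B3LYP-D3(BJ)/def2-SVP in the gas phase. With the other standard state the same saddle point shows a barrier of 33.5 kcal/mol in free energy (low modes after Grimme, 1 M) above the separated molecules at ωB97M-V/def2-TZVP//B3LYP-D3(BJ)/def2-SVP in the gas phase.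

What remains is the level of theory: keeping the structures of the saddle point and of the minima on both sides as B3LYP-D3(BJ)/def2-SVP gave them, the barrier in electronic energy above the separated molecules in the gas phase is 14.3 kcal/mol at B3LYP-D3(BJ)/def2-SVP, 12.6 kcal/mol at PBE0-D3(BJ)/def2-SVP, 18.7 kcal/mol at ωB97X-D/def2-SVP, 22.0 kcal/mol at ωB97X-D/def2-TZVP and 20.1 kcal/mol at ωB97M-V/def2-TZVP.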